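How high is the barrier of this step, and what does its transition state look like?

Let us begin with what the forecaster could see: the structures and the bonds that change. The numbers of the calculation stayed hidden from it. Here is the step as drawn: `[CH:6]#[N+:9][CH2-:5].FC[C:2]#[CH:3]>>FC[C:2]1=[CH:3][CH2:5][N:9]=[CH:6]1`. The step drawn here, read from left to right, is a 1,3-dipolar cycloaddition of a nitrile ylide to an alkyne. Partner A is `[CH:6]#[N+:9][CH2-:5]`, which bears C5, C6 and N9, and partner B is `[CH:3]#[C:2]CF`, which bears C2 and C3.

Read the drawing with me, atom by atom. In partner A, N9 carries the formal positive charge and C5 the formal negative charge. C6 stands on the other side of N9, joined to it by a triple bond. In partner B, C3 is the terminal alkyne carbon with its hydrogen, and C2 carries the fluoromethyl group. Two new bonds form, C6-C2 and C5-C3. The triple bonds C2-C3 and C6-N9 are drawn as double bonds on the product side. The product `FCC1=CCN=C1` holds a five-membered ring.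

Here is how the forecaster reasoned from those structures alone. The forecaster judged that this dipole would be very energetic and that its frontier gap to the alkyne would be small. It expected a low electronic barrier and a strongly exergonic step. The forecaster reasoned that the loss of translational and rotational freedom when two molecules meet should supply the main part of the free energy barrier. The forecaster concluded that such a reactive dipole and such an exergonic step should give an early transition state with both forming bonds long. It reasoned that C5 would be the more nucleophilic end of the dipole (probably a mistake, since in a simple nitrile ylide that end is usually the nitrile carbon, here C6) and that the unsubstituted C3 would be the easier carbon to reach. It expected C5-C3 to be the shorter forming bond at the transition state and C6-C2 the longer one.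

Now we can turn to the calculation, and we start with geometry, because distances are the easiest thing to picture. The optimised saddle point has a C6-C2 distance of 2.48 Å at the transition state. The forecast of 2.65 Å for C6-C2 was 0.17 Å too long. The other new bond comes with a C5-C3 distance of 2.41 Å. The forecast of 2.25 Å for C5-C3 was 0.16 Å too short. For scale, look at the finished ring, with a C6-C2 distance of 1.48 Å at the product end of the path and a C5-C3 distance of 1.50 Å.

Distances are one measure of a bond, and bond orders are another. For this second measure, by bond order is meant the Wiberg bond order in the IAO basis, by charge the IAO charge, at B3LYP-D3(BJ)/def2-SVP. The two new contacts show C6-C2 with a bond order of 0.19 at the transition state and C5-C3 with a bond order of 0.23. In the reacting framework we also find C2-C3 with a bond order of 2.64 and N9-C5 with a bond order of 1.48. Set against the whole path, C6-C2 stands at 17% of its change in bond order, and C5-C3 stands at 21% of its change in bond order. The two forming bonds have made 19% of their change in bond order on average. On the position of the saddle point, the blind forecast that the transition state would be early holds: the saddle point is early. The path has a single stage.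

That brings us to the energies, which is where your question began. One convention comes ahead of them: barriers are counted from the separated molecules; unless something else is named they are given in free energy (low modes after Grimme, 1 atm), in the gas phase, at PBE0-D3(BJ)/def2-TZVP//B3LYP-D3(BJ)/def2-SVP. Take the frontier orbitals of the separate partners as the starting point. Partner A has the HOMO of partner A at -5.8 eV at B3LYP-D3(BJ)/def2-SVP and the LUMO of partner A at -0.5 eV at B3LYP-D3(BJ)/def2-SVP. Partner B has the HOMO of partner B at -7.8 eV at B3LYP-D3(BJ)/def2-SVP and the LUMO of partner B at 0.1 eV at B3LYP-D3(BJ)/def2-SVP. The gap from the HOMO of partner B to the LUMO of partner A at B3LYP-D3(BJ)/def2-SVP, 7.3 eV, is larger than the gap from the HOMO of partner A to the LUMO of partner B at B3LYP-D3(BJ)/def2-SVP, 5.9 eV. Seen from end to end, the step has a reaction energy of -82.2 kcal/mol in free energy (low modes after Grimme, 1 atm) between the separate, relaxed molecules of the two sides at PBE0-D3(BJ)/def2-TZVP//B3LYP-D3(BJ)/def2-SVP in the gas phase.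

Next comes the price of bringing each partner into its saddle-point shape, set against what the two partners give back to each other. The 9.8 kcal/mol of electronic energy to distort partner A, the 5.8 kcal/mol of electronic energy to distort partner B and the electronic interaction energy of -12.4 kcal/mol between them add up to the barrier of 3.2 kcal/mol in electronic energy above the separated molecules at B3LYP-D3(BJ)/def2-SVP in the gas phase.

One number remains, the one you asked about. For the climb from the separated molecules, the calculation arrives at a 15.5 kcal/mol barrier in free energy (low modes after Grimme, 1 atm) above the separated molecules at PBE0-D3(BJ)/def2-TZVP//B3LYP-D3(BJ)/def2-SVP in the gas phase. The blind forecast of 17.0 kcal/mol for the barrier in free energy (low modes after Grimme, 1 atm) above the separated molecules at PBE0-D3(BJ)/def2-TZVP//B3LYP-D3(BJ)/def2-SVP in the gas phase was 1.5 kcal/mol too high, which counts as a hit.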